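Let us begin at the reactant end of the path, before any bond has started to change, with the step as drawn: `COC(=O)[c:2]1[c:11]([O:5][CH2:3][CH:7]=[CH2:8])[cH:12][cH:4][cH:9][cH:1]1>>COC(=O)[C:2]1=[CH:1][CH:9]=[CH:4][C@@H:12]([CH2:8][CH:7]=[CH2:3])[C:11]1=[O:5]`. The step drawn here, read from left to right, is a Claisen-type [3,3]-sigmatropic rearrangement of an allyl vinyl or allyl aryl ether, sulfide or amine.

What do you have on the left? A benzene ring with two neighbouring substituents, a methyl ester and an allyl ether. C2 carries the ester group and C11 carries O5. From O5 the chain runs through the methylene carbon C3 to C7 and ends at the terminal methylene carbon C8, with a double bond between C7 and C8. Now look at the two ring carbons beside C11. One is C2, with the ester group. The other is C12, which bears a hydrogen, and that is the carbon the chain reaches.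

What forms? One new bond: C12-C8 closes between the ring and the terminal carbon of the chain. What breaks? O5-C3 breaks, so the oxygen lets go of the chain at its other end. You can read the remaining changes off the right-hand structure. C11-O5 rises to a double bond, which makes that oxygen a ketone oxygen. C3-C7 rises to a double bond and C7-C8 drops to a single bond, so the allyl group now stands on C12 through C8, with C3 as its new terminal methylene. In the ring, C12-C11 drops to a single bond, C12-C4 drops to a single bond, C11-C2 drops to a single bond and C9-C1 drops to a single bond, while C4-C9 and C1-C2 each rise to a double bond.

What is on the right, then? A six-membered ring that is no longer a benzene ring, with a ketone at C11. The ester group stays on C2, bonded directly to C11 in both structures. C12 now has four single bonds: to its hydrogen, C8, C11 and C4.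

And the reacting atoms at the saddle point? C11, O5, C3, C7, C8 and C12 form a ring of six atoms, a chair, and C12-C4 lies outside it.

Energies are electronic, at B3LYP-D3(BJ)/def2-SVP in the gas phase, counted from the minimum at the reactant end of the path; how far a bond has come means the share made of its change in Wiberg bond order between the path's two ends. The barrier comes to 31.1 kcal/mol, the reaction energy to +10.7 kcal/mol. The saddle point has C12-C8 at 2.22 Å (bond order 0.36) and O5-C3 at 2.15 Å (bond order 0.27). 55%: so far, on the mean, the two forming and breaking bonds have come at the saddle point; over 2,117 steps of the class, computed alike, the median is 44%, and the middle eight tenths run from 37% to 54%: this step lies at the upper edge of that span, within a point of its end. Cut in two at their median reaction energy, -16.3 kcal/mol, these steps part so: the more downhill half has its saddle points at a median of 41%, the other half at 46%: in this class the bonds have come less far at the saddle points of the more downhill steps; this step is of the less downhill half. Its class beside two others computed alike, in the order of their median reaction energies; each gives that median and the median of how far the bonds have come at the saddle points: a 1,3-dipolar cycloaddition of an azimine to an alkyne, 158 steps: -51.5 kcal/mol, 30%; this step's class, 2,117 steps: -16.3 kcal/mol, 44%; a loss of dihydrogen from a five-membered ring (a 1,4-elimination across the ring), 128 steps: +10.1 kcal/mol, 47%. In this step's class the bonds have come within 10 points of the class's median in eight of ten or more of the steps: so much to allow for on a next step of the class; less far the more downhill that next step is.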